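`[N-:3]=[N+:6]=[O:5].C[C:4]#[C:9]c1ccccc1F`

On the alkyne, C4 carries a methyl group and C9 a phenyl ring with fluorine at the ortho position, while nitrous oxide has two ends, N3 and O5, on either side of the central N6: `[N-:3]=[N+:6]=[O:5].C[C:4]#[C:9]c1ccccc1F>>C[c:4]1[o:5][n:6][n:3][c:9]1-c1ccccc1F`.

The step drawn here, read from left to right, is a 1,3-dipolar cycloaddition of nitrous oxide to an alkyne.

Nitrous oxide is drawn as an open chain of three atoms, with a formal negative charge on N3, a formal positive charge on N6 and none on O5. The alkyne `C[C:4]#[C:9]c1ccccc1F` is internal: neither C4 nor C9 bears a hydrogen. O5 is the end that bonds to the methyl-bearing carbon, as O5-C4 forms, and N3 is the end that bonds to the aryl-bearing carbon, as N3-C9 forms. The product `C[c:4]1[o:5][n:6][n:3][c:9]1-c1ccccc1F` holds a five-membered ring that runs O5, N6, N3, C9, C4, and it carries no formal charges. C4-C9, drawn as a triple bond in the alkyne, is a ring bond in that product, as are O5-N6 and N6-N3, each drawn as a double bond in nitrous oxide.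

The zero of every barrier is the separated molecules; the level is B3LYP-D3(BJ)/def2-SVP throughout, and the kind of energy is electronic; a solvent model enters by single points alone, on the geometries optimised in the gas phase. In the gas phase this step's barrier is 25.7 kcal/mol; in a conductor-like polarizable continuum model of acetonitrile it is 27.1 kcal/mol; that makes a shift of +1.4 kcal/mol. In the class as counted, 99 steps, the shifts centre on a median of +1.7 kcal/mol, with eight of ten inside +1.3 kcal/mol to +2.3 kcal/mol; this step, itself counted, lies within that span. Turning to a further step of this class, add 1.7 kcal/mol to its barrier in the gas phase to estimate the one in the conductor-like model of acetonitrile, the margin being 0.6 kcal/mol (so far does the span reach from its median); that margin is on the change of medium alone. Worked through for this step, 25.7 kcal/mol plus 1.7 kcal/mol equals 27.4 kcal/mol; the calculation in the conductor-like model of acetonitrile gives 27.1 kcal/mol; the gap, 0.3 kcal/mol, lies inside the margin; without the 1.7 kcal/mol of the rule the gap is 1.4 kcal/mol.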